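`Fc1ccccc1-c1nn[cH:4][c:8]2n1n[c:7]([c:10]2-[c:6]1[c:9]([CH3:2])ccc[cH:1]1)[O:3][CH2:5]c1ncnn1C`

A five-membered ring and a six-membered ring share the bond from C8 to a nitrogen, and together they form the core of `Fc1ccccc1-c1nn[cH:4][c:8]2n1n[c:7]([c:10]2-[c:6]1[c:9]([CH3:2])ccc[cH:1]1)[O:3][CH2:5]c1ncnn1C`. The six-membered ring holds three nitrogens, carries H4 on the carbon bonded to C8, and bears a fluorophenyl ring on its other carbon. In the five-membered ring, C10 is bonded to C6 of a benzene ring, while C7 carries O3. From O3, the methylene carbon C5 leads to a methylated five-membered ring with three nitrogens. Both geometries and energies were obtained with a neural network potential, OrbMol v2. The bond to examine in this answer is C6-C10, which joins the benzene ring to the core. What happens here is the passage of two linked aromatic rings through one plane. Each ring offers two neighbouring atoms to this bond. Around C6-C10, C9 bears a methyl group, C1 bears a hydrogen, C7 bears an ether oxygen and C8 belongs to a fused ring. The drawing gives the bonds and leaves the shape open, and four questions follow from it.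

Which neighbours meet as the rings pass? In the flat form C9 lines up with C8, and C1 with C7. The passage with C9 facing C7 was not computed. What path does the twist follow? The twist about C6-C10 goes from about 65° through 0° in the transition structure to about 60°. The dihedral angle C9-C6-C10-C7 measures -179° at the saddle point. How near do the passing atoms come? Where C9 passes C8, H2···H4 closes to 1.90 Å in the transition structure. Where C1 passes C7, the nearest approach is H1···O3 at 1.96 Å. Do the bond and the angle beside it change? At the start C6-C10 is 1.48 Å, at the transition state 1.50 Å, at the end 1.48 Å. The angle C6-C10-C7 reads 124° at the saddle, against 128° at the start and 128° at the end. Does the ether arm stay still during the turn? A turn about C7-O3 comes with the motion. The potential aims to copy ωB97M-V/def2-TZVPD. What does the passage cost? Counting starts at the starting minimum, with gas-phase electronic energy, if nothing else is said. The molecule crosses a 13.2 kcal/mol barrier in electronic energy. A single starting conformer stands behind the barrier. Free energy gives a free energy barrier of 15.2 kcal/mol at 298 K (Grimme's treatment of low modes). The finishing conformer faces a return barrier of 11.6 kcal/mol in electronic energy. The step ends 1.6 kcal/mol above its start in electronic energy. In free energy at 298 K, the end minus the start is 1.5 kcal/mol.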